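How high is the barrier when these two ketenes join, and does it have one single value?

Start with what the drawing shows: `CC[CH:9]=[C:3]=O.CC(C)C=[C:6]=[O:4]>>CC[C@H:9]1[C:3](=O)[O:4]/[C:6]1=C\C(C)C`. On the left, C9 carries an ethyl group and a hydrogen and is doubly bonded to C3, whose other double bond goes to oxygen. In the second molecule, C6 is doubly bonded to O4, and its other double bond goes to a carbon bearing an isopropyl group and a hydrogen. The right side shows a four-membered ring with one oxygen in it and an exocyclic double bond. C9-C6 and C3-O4 are the new bonds. C9-C3 drops to a single bond, and so does C6-O4. The step drawn here, read from left to right, is a [2+2] cycloaddition of two ketenes to a 4-alkylidene beta-lactone (the diketene type).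

From the structures alone, what would one expect? The forecaster reasoned that C9 would be nucleophilic and C6 electrophilic. The forecaster pictured C9 attacking C6 at the start, with O4 then closing onto C3. It expected a concerted but strongly asynchronous closure. It expected the ethyl group on C9 to help that attack and lower the barrier somewhat. The forecaster reasoned that two molecules joining would give up freedom of motion and develop charge separation. It expected both to push the barrier up. For the whole step, the forecaster reasoned that two pi bonds would be traded for two sigma bonds. It expected the new four-membered ring to cost a good part of that gain. It still expected a step running clearly downhill.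

Now for numbers. Unless something else is named, an energy here is an electronic energy at ωB97M-V/def2-TZVP on geometries from B3LYP-D3(BJ)/def2-SVP in the gas phase, and a barrier is counted from the separated molecules. The calculation assigns this step a barrier of 17.9 kcal/mol in electronic energy above the separated molecules at ωB97M-V/def2-TZVP//B3LYP-D3(BJ)/def2-SVP in the gas phase. As to the height of that climb, the blind forecast of 29.0 kcal/mol for the barrier in electronic energy above the separated molecules at ωB97M-V/def2-TZVP//B3LYP-D3(BJ)/def2-SVP in the gas phase lies 11.1 kcal/mol over the calculated value.

That same saddle point can carry other numbers, each correct for its own method. Keeping the structures of the saddle point and of the minima on both sides as B3LYP-D3(BJ)/def2-SVP gave them, the barrier in electronic energy above the separated molecules in the gas phase is 17.1 kcal/mol at B3LYP-D3(BJ)/def2-SVP, 21.1 kcal/mol at B3LYP/6-31G(d), 13.9 kcal/mol at PBE0-D3(BJ)/def2-SVP, 18.1 kcal/mol at ωB97X-D/6-311+G(d,p) and 17.9 kcal/mol at ωB97M-V/def2-TZVP. Take two of these against the method that supplied the geometries. Going from B3LYP-D3(BJ)/def2-SVP to B3LYP/6-31G(d)//B3LYP-D3(BJ)/def2-SVP, in electronic energy in the gas phase, raises the barrier, counted from the separated molecules, by 4.0 kcal/mol. In the other direction, going from B3LYP-D3(BJ)/def2-SVP to PBE0-D3(BJ)/def2-SVP//B3LYP-D3(BJ)/def2-SVP, in electronic energy in the gas phase, lowers the barrier, counted from the separated molecules, by 3.2 kcal/mol.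

Where does the step lead? The path ends with a -28.7 kcal/mol reaction energy in electronic energy between the minima at the two ends of the path at B3LYP-D3(BJ)/def2-SVP in the gas phase. The same two minima show a -29.8 kcal/mol reaction energy in electronic energy between the minima at the two ends of the path at ωB97M-V/def2-TZVP//B3LYP-D3(BJ)/def2-SVP in the gas phase. The separate molecules show a -32.6 kcal/mol reaction energy in electronic energy between the separate, relaxed molecules of the two sides at ωB97M-V/def2-TZVP//B3LYP-D3(BJ)/def2-SVP in the gas phase. The blind forecast of -20.0 kcal/mol for the reaction energy in electronic energy between the separate, relaxed molecules of the two sides at ωB97M-V/def2-TZVP//B3LYP-D3(BJ)/def2-SVP in the gas phase lies 12.6 kcal/mol over the calculated value.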